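Which bonds change when this aryl butyl ketone meets the iridium hydride? Here is the step: `CCCC[C:7](c1ccc(OC)c(O[C@H]2CCOC2)c1)=[O:3].[IrH+:6]<-1<-2<-3<-45(<-[NH:5](CC[O:1]5)C)<-[c]5([c]1(C)[c]2(C)[c-]4(C)[c]53C)C>>CCCC[C@H:7](c1ccc(OC)c(O[C@H]2CCOC2)c1)[OH:3].[Ir+:6]<-1<-2<-3<-45([O:1]CC[N:5]5C)<-[c]5([c]1(C)[c]4([c-]3(C)[c]25C)C)C`. As drawn, C7-H6 and O3-H5 form, and Ir6-H6 and N5-H5 break. What happens here is the reduction of a carbonyl group by an iridium hydride and the amine bound beside it. In the starting complex Ir6 carries pentamethylcyclopentadienyl and an amino alkoxide. A two-carbon chain joins N5 to O1, closing a five-membered ring with the metal, and N5 also bears a methyl group and H5. Energies and geometries come from OrbMol v2, a neural network potential. On the aryl ring of the ketone sit a methoxy group and, beside it, an oxygen leading to a five-membered ether ring. The whole is neutral, as the charges drawn on the metal and on its ring cancel. At the start and at the end the two molecules form one complex.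

The forecaster had the structures, the type of step, the method and a remark on the start, and no number. The forecaster took H6 for strongly hydridic, as the ring methyls and the alkoxide arm both pushed density onto iridium, and judged N5-H5 polarised enough to hydrogen-bond to O3, which made the start a hydrogen-bonded encounter pair poised for a concerted six-membered transfer. The forecaster judged the ketone a modest acceptor: the two oxygen groups on its ring donated electrons, the para alkoxy group above all, and that took electrophilicity from C7. The butyl chain and the aryl group added some crowding against the ring methyls, and the forecaster put the barrier above that of a simple ketone, though with no charge-separation penalty beyond what the N5-H5 contact offset. It reasoned that the hydride moved first, with the proton lagging or nearly merged into the same saddle point. The step gave up aryl-carbonyl conjugation and left an electron-poor amido alkoxide metal, partly rescued by donation from nitrogen and by the new alcohol hydrogen-bonding to O1 or N5, and on that reckoning the forecaster called the balance slightly uphill. At the saddle point it pictured a moderately central transfer, with Ir6-H6 stretched and H6 still well away from C7.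

OrbMol v2 imitates ωB97M-V/def2-TZVPD; a small network taught at this level on similar steps corrected its electronic energies. Take the energies first. Numbers mean gas-phase electronic energy, counted from the starting form. The computation yields an activation barrier of 18.3 kcal/mol. The start is one located arrangement of the partners, in one conformer, which need not be the lowest. For the barrier the guess stood at 11.0 kcal/mol, 7.3 kcal/mol too low. The second minimum sits 2.3 kcal/mol above the first, and that leaves 16.0 kcal/mol for the reverse step. Zero-point energy is left out of the electronic energies. The guess for the end minus the start, 3.0 kcal/mol, turned out 0.7 kcal/mol too high.

How do the two hydrogens travel? Ir6-H6 is 1.60 Å in the reactant form and 1.93 Å in the transition state. C7-H6 runs from 1.22 Å at the saddle point to 1.10 Å in the product form. N5-H5 is 1.02 Å in the reactant form and 1.16 Å at the transition state. In the product form O3-H5 is 0.98 Å. At the transition state the hydride lies nearer to carbon than to the metal but still bridges both, and the proton is on the move. No length is given for O3-H5 in the transition state, where the method is less certain. At the saddle point the angle Ir6-H6-C7 comes to 154°, and the angle N5-H5-O3 is 171° in the transition state. The carbonyl group turns into an alcohol along the way: O3-C7 is 1.22 Å in the reactant form, 1.33 Å at the transition state and 1.41 Å in the product form. In the five-membered ring, in the reactant form Ir6-N5 is 2.17 Å, at the transition state 2.10 Å, in the product form 1.96 Å, and Ir6-O1 is 2.06 Å in the reactant form, 2.01 Å at the transition state and 1.96 Å in the product form. And how did the forecast of the saddle point fare? The guess for C7-H6 in the transition state, 1.55 Å, lay 0.33 Å too long, and on Ir6-H6 at the saddle point the forecaster offered 1.74 Å, which is 0.19 Å too short.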